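`C/[CH:4]=[N+:9](/C)[O-:6].c1cc(C[C:1]#[CH:3])co1>>C[C@H:4]1[N:9](C)[O:6][CH:3]=[C:1]1Cc1ccoc1`

`C/[CH:4]=[N+:9](/C)[O-:6].FC[C:1]#[CH:3]>>C[C@H:4]1[N:9](C)[O:6][CH:3]=[C:1]1CF`

As drawn, from left to right, either reaction is a 1,3-dipolar cycloaddition of a nitrone to an alkyne.

Common to the 3-furyl member and the fluoro member is the nitrone, in which C4 carries a methyl group and one hydrogen and is double-bonded to N9; N9 carries a second methyl group and a formal positive charge, and O6, bonded to N9, carries a formal negative charge. Common to both as well is the terminal alkyne unit: C3 carries the terminal hydrogen, and C1, triple-bonded to C3, carries a methylene carbon. In either reaction two bonds form, C4-C1 and O6-C3, so the carbon end of the nitrone joins the inner alkyne carbon and its oxygen end joins the terminal one. C4-N9 drops to a single bond, and C1-C3 goes from a triple to a double bond; the drawing shows no bond breaking outright. The one change lies on the methylene carbon: the 3-furyl member has a furan ring joined there through its ring position three, the fluoro member a fluorine atom. That methylene carbon is bonded to C1, an atom that gains a bond, so the changed group stands one atom away from the reacting atoms. Each product is a five-membered ring of C4, N9, O6, C3 and C1 with a neutral N9 and a C1-C3 double bond; C4 is a stereocentre bearing its methyl group, and the methylene carbon with its group remains on C1.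

Electronic energy and the gas phase apply to every barrier here; the geometries come from B3LYP-D3(BJ)/def2-SVP for both levels; two barriers that lie 1.0 kcal/mol or less apart count as too close to call; for either member a barrier is the height above the separated molecules. For the 3-furyl member the barrier at B3LYP-D3(BJ)/def2-SVP is 9.1 kcal/mol, for the fluoro member it is 5.6 kcal/mol, a gap of 3.5 kcal/mol with the fluoro member as the lower. At ωB97M-V/def2-TZVP the barrier is 14.5 kcal/mol for the 3-furyl member and 11.2 kcal/mol for the fluoro member: the fluoro member has the lower barrier, by 3.3 kcal/mol. With the change of level the 3-furyl member's barrier moves by +5.4 kcal/mol and the fluoro member's by +5.6 kcal/mol; the gap, the fluoro member's barrier less the 3-furyl member's, goes from -3.5 kcal/mol to -3.3 kcal/mol: a move of 0.2 kcal/mol. With 430 pairs of 410 reactions of this class counted, 4.8 kcal/mol is the median size of a barrier's move and 0.5 kcal/mol that of a gap's; eight of ten gaps move by 0.9 kcal/mol or less; of the 282 pairs with a called gap at B3LYP-D3(BJ)/def2-SVP the order is the same at ωB97M-V/def2-TZVP for 232, the other way round for 1 and too close to call for 49; this pair is among those counted. Where a further pair of the class comes in, carry the gap over from B3LYP-D3(BJ)/def2-SVP to ωB97M-V/def2-TZVP unchanged and allow 0.9 kcal/mol, which covers eight cases of ten; the barriers themselves move at least twice as far: 4.8 kcal/mol in the median against 0.5 kcal/mol; these numbers are on the change of level alone, not on how true either level is. Here the gap moves by 0.2 kcal/mol, which is within the allowance of 0.9 kcal/mol; the pair's order holds: the fluoro member has the lower barrier at B3LYP-D3(BJ)/def2-SVP and at ωB97M-V/def2-TZVP.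

How often such an estimate holds was counted on some computed cases of the class; for further cases it may hold less often.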